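Methoxymethyl member: `C[Si](C)(C)[N:1]=[N+:6]=[N-:3].COC[C:5]#[CH:9]>>COC[c:5]1[n:3][n:6][n:1]([Si](C)(C)C)[cH:9]1`

Methyl member: `C[Si](C)(C)[N:1]=[N+:6]=[N-:3].C[C:5]#[CH:9]>>C[Si](C)(C)[n:1]1[n:6][n:3][c:5](C)[cH:9]1`

Taken from left to right as drawn, the one reaction is a 1,3-dipolar cycloaddition of an azide to an alkyne and so is the other.

Same in both members: the left-hand side has trimethylsilyl azide, with silicon on N1, then N6, then the terminal N3, plus a terminal alkyne, C5 triple-bonded to C9, with the hydrogen on C9. The right-hand side is one molecule, a triazole: a ring of five atoms, N1, N6, N3, C5 and C9, with the trimethylsilyl group on N1 and the hydrogen on C9.

New on the right are two bonds: N1-C9 forms and N3-C5 forms, and that closes the ring. Nothing breaks as drawn. Gone on the right are the triple bond between C9 and C5, which stay joined as ring neighbours, the two cumulated double bonds along N1, N6 and N3, and the formal charges, plus on N6 and minus on N3.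

The one changed group is on C5: a methoxymethyl group in the methoxymethyl member, a methyl group in the methyl member. On both sides of each reaction it is attached directly to C5, an atom whose bonds change. The oxygen of the methoxymethyl group stands one carbon away from C5.

A difference of 1.0 kcal/mol or less is too close to call; above that, the lower reaction energy is the more negative or less positive one; neither the kind of energy nor the level changes: each number is an electronic reaction energy at B3LYP-D3(BJ)/def2-SVP; structures are not part of the comparison: reactants and products are the gas-phase ones in both media; a reaction energy is, for both members, the difference between the separate, relaxed molecules of the two sides, left-hand side subtracted from right-hand side.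

The reaction energies in the gas phase are -69.0 kcal/mol (the methoxymethyl member) and -66.1 kcal/mol (the methyl member); the two differ by 2.9 kcal/mol, with the methoxymethyl member the lower.

For the reaction energy in a conductor-like polarizable continuum model of toluene the calculation returns -69.5 kcal/mol for the methoxymethyl member and -66.7 kcal/mol for the methyl member; the methoxymethyl member's reaction energy is the lower of the two, by 2.8 kcal/mol.

The difference, the methyl member's reaction energy less the methoxymethyl member's, is what a formal exchange would cost or give: the methyl member's reaction forwards together with the methoxymethyl member's backwards.

On going from the gas phase to the conductor-like model of toluene the reaction energy of the methoxymethyl member shifts by -0.5 kcal/mol, the one of the methyl member by -0.6 kcal/mol: the difference goes from +2.9 kcal/mol to +2.8 kcal/mol, a change of 0.1 kcal/mol.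

Within the class (420 counted pairs from 327 reactions), 0.2 kcal/mol is the median size of a difference's change, 0.6 kcal/mol that of a reaction energy's shift; in eight pairs out of ten the change is 0.6 kcal/mol or less; for the 264 pairs that can be ranked in the gas phase, the ranking in the conductor-like model of toluene is the same in 237, reversed in none and too close to call in 27; that count includes this pair.

In the case of one more pair from this class, the difference in the conductor-like model of toluene can be put equal to the one in the gas phase, a rule that is off by 0.6 kcal/mol or less eight times out of ten; the ranking is kept in 237 of 264 ranked pairs; single reaction energies are shifted at least twice as much, 0.6 kcal/mol against 0.2 kcal/mol in the median; the accuracy of the continuum model is not what these counts test.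

The rule, applied to this pair, misses by 0.1 kcal/mol, within the 0.6 kcal/mol allowed; the ranking is the same both times: the methoxymethyl member lies lower in the gas phase and in the conductor-like model of toluene.

How often such an estimate holds was counted on some computed cases of the class; for further cases it may hold less often.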